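`Cl[C:4]1=[CH:1][CH:9]=[CH:8][CH2:5][CH2:3]1.[CH:11]#[CH:6]`

What do the new bonds H5-C11 and H3-C6 and the lost bonds H5-C5 and C3-H3 make of the two molecules in `Cl[C:4]1=[CH:1][CH:9]=[CH:8][CH2:5][CH2:3]1.[CH:11]#[CH:6]>>Cl[c:4]1[cH:1][cH:9][cH:8][cH:5][cH:3]1.[CH2:11]=[CH2:6]`? As drawn, from left to right, this step is a transfer of two hydrogens from a cyclohexadiene to an alkyne, drawn as one step. The left side holds a chlorinated six-membered ring with two double bonds, and ethyne. Chlorine sits on C4, and the double bonds of the ring are C4-C1 and C9-C8. Ethyne has a triple bond between C11 and C6, with one hydrogen on each of these carbons. The reacting ring atoms C5 and C3 are neighbours, each a methylene carbon; C3 is bonded to the chlorine-bearing C4, and C5 to C8. H5 passes from C5 to C11, and H3 passes from C3 to C6. The right side holds chlorobenzene, where C5 and C3 each bear one hydrogen, and ethene, where C11-C6 drops to a double bond and C11 and C6 each bear two hydrogens. By reaction energy is meant the difference between the separate, relaxed molecules of the two sides; both levels are run on one set of geometries, from B3LYP-D3(BJ)/def2-SVP; electronic energies in the gas phase are used throughout. This step's reaction energy reads -53.9 kcal/mol at B3LYP-D3(BJ)/def2-SVP and -52.8 kcal/mol at B3LYP-D3(BJ)/def2-TZVP; that is a shift of +1.1 kcal/mol. For this class (46 counted steps), the shift has a median of +0.9 kcal/mol, eight of ten from +0.6 kcal/mol to +1.4 kcal/mol; this step is among those counted and lies inside that span. On a further step of the class, the reaction energy at B3LYP-D3(BJ)/def2-TZVP is estimated as the one at B3LYP-D3(BJ)/def2-SVP plus 0.9 kcal/mol, give or take 0.5 kcal/mol, as far as that span reaches from the median; it is the shift's spread that the margin measures: how near either level comes to the true value is another matter; in this class the margin exceeds half of the median shift (0.5 kcal/mol against 0.9 kcal/mol): eight of ten counted steps shift the same way, by anything from +0.6 kcal/mol to +1.4 kcal/mol, so the rule gives the direction rather than the size. Worked on this step, -53.9 kcal/mol plus 0.9 kcal/mol makes -53.0 kcal/mol; the calculation at B3LYP-D3(BJ)/def2-TZVP has -52.8 kcal/mol, 0.2 kcal/mol away, inside the margin; taken over unchanged, the value at B3LYP-D3(BJ)/def2-SVP would lie 1.1 kcal/mol from the one at B3LYP-D3(BJ)/def2-TZVP.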